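`C=C[C:5]#[N+:7][O-:4].CC(C)/[CH:2]=[CH:6]/[N+](=O)[O-]>>C=C[C:5]1=[N:7][O:4][C@H:2](C(C)C)[C@H:6]1[N+](=O)[O-]`

`C=C[C:5]#[N+:7][O-:4].CC/[CH:2]=[CH:6]/[N+](=O)[O-]>>C=C[C:5]1=[N:7][O:4][C@@H:2](CC)[C@@H:6]1[N+](=O)[O-]`

The two reactions shown share their class: either one, taken from left to right as drawn, is a 1,3-dipolar cycloaddition of a nitrile oxide to an alkene.

The single change between the two structures is the group on C2: the isopropyl member has an isopropyl group on that atom, the ethyl member an ethyl group. The left-hand side of each reaction holds two separate molecules. One is the same nitrile oxide, in which C5 carries a vinyl group and is triply bonded to N7, and N7 is bonded to O4; N7 bears a formal positive charge and O4 a formal negative one. The other is an alkene with a double bond between C2 and C6, where C6 carries a nitro group and C2 the varied group. The right-hand side of each reaction is one molecule, with a five-membered ring of C5, N7, O4, C2 and C6. Two bonds are new there: C5-C6 forms, and O4-C2 forms. C6-C2 drops to a single bond. C5-N7, triple on the left-hand side, is a double bond on the right-hand side, and the formal charges on N7 and O4 are gone. The varied group sits directly on C2, one of the atoms whose bonds change, on both sides; on the right-hand side C2 is a ring atom bonded to O4 and C6, and the group's own atoms have no bond that changes.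

Lower means further towards the negative; at 1.0 kcal/mol or less apart, two reaction energies are too close to call; a reaction energy is, for both members, the difference between the separate, relaxed molecules of the two sides, left-hand side subtracted from right-hand side; the same structures, those optimised at B3LYP-D3(BJ)/def2-SVP, are used at both levels; the reaction energies compared are electronic ones, for the gas phase. At B3LYP-D3(BJ)/def2-SVP the isopropyl member shows a reaction energy of -44.7 kcal/mol, the ethyl member one of -43.5 kcal/mol; the two differ by 1.2 kcal/mol, with the isopropyl member the lower. For the reaction energy at ωB97M-V/def2-TZVP the calculation returns -50.3 kcal/mol for the isopropyl member and -49.3 kcal/mol for the ethyl member, 1.0 kcal/mol from each other: no lower member is named. The ethyl member's reaction energy less the isopropyl member's equals the energy of an exchange on paper, in which the ethyl member's reaction runs forwards and the isopropyl member's backwards. The step from B3LYP-D3(BJ)/def2-SVP to ωB97M-V/def2-TZVP changes the reaction energy of the isopropyl member by -5.6 kcal/mol and that of the ethyl member by -5.8 kcal/mol; that takes the difference from +1.2 kcal/mol to +1.0 kcal/mol: a change of 0.2 kcal/mol. Within the class (865 counted pairs from 961 reactions), signs aside, the median is 7.1 kcal/mol for a reaction energy's shift and 0.5 kcal/mol for a difference's change, and 1.1 kcal/mol bounds the change in eight pairs out of ten; a lower member can be named at B3LYP-D3(BJ)/def2-SVP in 624 pairs: at ωB97M-V/def2-TZVP the same member is lower in 542, the other in none, and the call is too close in 82; this pair is part of that count. On a further pair from this class, the difference at ωB97M-V/def2-TZVP can be put equal to the one at B3LYP-D3(BJ)/def2-SVP, a rule that is off by 1.1 kcal/mol or less eight times out of ten; the ranking is kept in 542 of 624 ranked pairs; the 0.5 kcal/mol of a difference compares with 7.1 kcal/mol for a reaction energy on its own: at least double; the 1.1 kcal/mol reflects how the differences scatter, not how accurate either level is. This pair: a change of 0.2 kcal/mol in the difference, within the 1.1 kcal/mol that covers eight pairs in ten; at B3LYP-D3(BJ)/def2-SVP the lower reaction energy belongs to the isopropyl member; at ωB97M-V/def2-TZVP the call is too close.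

How often such an estimate holds was counted on some computed cases of the class; for further cases it may hold less often.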